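What sits on the reacting atoms? Take the ethyl member as drawn: `CC[C@@H]1[C@@H]([N+](=O)[O-])[C@H:7]2[CH:1]=[N:6][C@:5]1(C)[N:2]=[N:8]2>>CC[C@@H]1[C@@H]([N+](=O)[O-])[CH:7]=[CH:1][N:6]=[C:5]1C.[N:8]#[N:2]`. C5 carries a methyl group and is bonded to N6, to N2 and to a ring carbon that bears the ethyl group. C7 carries one hydrogen and is bonded to C1, to N8 and to a ring carbon that bears the nitro group. Those two ring carbons are bonded to each other. Three bridges of two atoms each therefore join C5 and C7: N2 and N8, N6 and C1, and the pair of ring carbons.

What has to change? C5-N2 breaks and N8-C7 breaks, which sets dinitrogen free, `[N:8]#[N:2]`, and leaves the six-membered ring `CC[C@H]1[C:5](C)=[N:6][CH:1]=[CH:7][C@@H]1[N+](=O)[O-]`. In that drawn ring C5-N6 rises to a double bond, C7-C1 rises to a double bond and C1-N6 drops to a single bond. N2-N8 rises to a triple bond.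

What differs between the members? Only the group on the ring carbon bonded to C5. That group stands on neither atom of a breaking bond. The cyclopropyl member, `C[C@]12N=C[C@H](N=N1)[C@@H]([N+](=O)[O-])[C@@H]2C1CC1`, has a three-membered carbon ring in that place. The trifluoromethyl member, `C[C@]12N=C[C@H](N=N1)[C@@H]([N+](=O)[O-])[C@@H]2C(F)(F)F`, has a carbon with three fluorines there. The isopropyl member, `CC(C)[C@H]1[C@H]([N+](=O)[O-])[C@@H]2C=N[C@@]1(C)N=N2`, has a branched carbon chain. Ethyl and isopropyl are thus the two open chains of hydrogen and carbon, cyclopropyl is the ring, and trifluoromethyl is the one group with fluorine.

What would a forecaster make of these drawings with no number in hand? One would expect the varied group to act on C5 by pushing or pulling electrons and by taking up room around that carbon. The forecaster reasoned that C5 would turn partly positive as its bond to N2 stretched. The forecaster expected that the trifluoromethyl group would pull electrons from that centre and give the highest barrier. The forecaster thought that the isopropyl group would press hardest on C5 in the reactant. Flattening the ring should then repay that member most and give it the lowest barrier. The ethyl group should be intermediate in size and donation. The forecaster reasoned that the cyclopropyl group would donate weakly and that its member would stand just above the ethyl member.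

Those are claims, and a claim needs a number. How high are the barriers? What follows is electronic energy at ωB97M-V/def2-TZVP on geometries from B3LYP-D3(BJ)/def2-SVP in the gas phase wherever nothing else is named, with each barrier counted from the reactant at its lowest located minimum. The blind forecast that the barriers would rise in the order the isopropyl member, the ethyl member, the cyclopropyl member and the trifluoromethyl member stays open: the calculation does not settle it: in rising order of the barrier in electronic energy above the reactant at its lowest located minimum at ωB97M-V/def2-TZVP//B3LYP-D3(BJ)/def2-SVP in the gas phase: the trifluoromethyl member, 8.9 kcal/mol, and the ethyl member, 9.3 kcal/mol, and the cyclopropyl member, 9.5 kcal/mol, and the isopropyl member, 9.9 kcal/mol, about the same. The four barriers span a range of 1.0 kcal/mol between the lowest and the highest value of the barrier in electronic energy above the reactant at its lowest located minimum at ωB97M-V/def2-TZVP//B3LYP-D3(BJ)/def2-SVP in the gas phase in the series.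

What of the overall energy change, from the bicycle to the two separate products? The calculation gives a reaction energy of -36.7 kcal/mol in electronic energy between the separate, relaxed molecules of the two sides at ωB97M-V/def2-TZVP//B3LYP-D3(BJ)/def2-SVP in the gas phase for the ethyl member. Beside it stands a reaction energy of -36.6 kcal/mol in electronic energy between the separate, relaxed molecules of the two sides at ωB97M-V/def2-TZVP//B3LYP-D3(BJ)/def2-SVP in the gas phase for the cyclopropyl member. Then comes a reaction energy of -37.5 kcal/mol in electronic energy between the separate, relaxed molecules of the two sides at ωB97M-V/def2-TZVP//B3LYP-D3(BJ)/def2-SVP in the gas phase for the trifluoromethyl member. The remaining value is a reaction energy of -36.2 kcal/mol in electronic energy between the separate, relaxed molecules of the two sides at ωB97M-V/def2-TZVP//B3LYP-D3(BJ)/def2-SVP in the gas phase for the isopropyl member.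

What has to be known next is how the saddle point itself looks. Two terms need fixing: by bond order is meant the Wiberg bond order in the IAO basis, by charge the IAO charge, at B3LYP-D3(BJ)/def2-SVP. Where on the path does it stand? The transition state is early in all four members. How far have the breaking bonds come there? On average the two breaking bonds stand at 36% of their change in bond order at the transition state of the ethyl member, and on average the two breaking bonds stand at 36% of their change in bond order at the transition state of the cyclopropyl member. For the other two, on average the two breaking bonds stand at 35% of their change in bond order at the transition state of the trifluoromethyl member, and on average the two breaking bonds stand at 37% of their change in bond order at the transition state of the isopropyl member.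

An average can hide a gap, so each pair of bonds has to be asked about separately. At the transition state of the ethyl member, N8-C7 and C5-N2 are about equally far along, and N8-C7 and C5-N2 are about equally far along at the transition state of the cyclopropyl member. Likewise, N8-C7 and C5-N2 are about equally far along at the transition state of the trifluoromethyl member, and N8-C7 and C5-N2 are about equally far along at the transition state of the isopropyl member. How evenly do all the changing bonds move? The calculation finds a synchronicity of 0.95 at the transition state of the ethyl member and a synchronicity of 0.96 at the transition state of the cyclopropyl member. Alongside these stand a synchronicity of 0.96 at the transition state of the trifluoromethyl member and a synchronicity of 0.95 at the transition state of the isopropyl member.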